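`O=C(C(F)(F)F)[C:2]([CH2:5][CH2:7][CH:3]=[CH2:1])=[CH2:9]`

Start with what hangs on the reacting carbons. C2 carries the trifluoroacetyl group and a double bond to the methylene end C9, C5 and C7 are the two methylene carbons of the chain, and C3 and C1 make up the vinyl end. The step as drawn is `O=C(C(F)(F)F)[C:2]([CH2:5][CH2:7][CH:3]=[CH2:1])=[CH2:9]>>O=C(C(F)(F)F)[C:2](=[CH2:5])[CH2:9][CH2:1][CH:3]=[CH2:7]`. Going by the drawing, C1-C9 forms and C7-C5 breaks. C3-C7 and C5-C2 each rise to a double bond, while C1-C3 and C2-C9 each drop to a single bond. As drawn, from left to right, this step is a Cope rearrangement. At the transition state the reacting atoms form a ring of six atoms, in a chair.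

The forecaster reasoned that the two sides are the same compound. It concluded that the two ends should lie level in energy. For the barrier, the forecaster reasoned from the unsubstituted parent rearrangement. It argued that the acyl group on C2 should stabilise partial radical character at that carbon. It thought the trifluoromethyl group should slightly strengthen that effect. The forecaster expected a barrier somewhat below the parent value.

One convention comes before the figures: barriers are counted from the reactant at its lowest located minimum; unless something else is named they are given in electronic energy, in the gas phase, at ωB97M-V/def2-TZVP//B3LYP-D3(BJ)/def2-SVP. For the climb itself, the calculation gives a barrier in electronic energy above the reactant at its lowest located minimum at ωB97M-V/def2-TZVP//B3LYP-D3(BJ)/def2-SVP in the gas phase that comes to 30.0 kcal/mol. The blind forecast of 31.0 kcal/mol for the barrier in electronic energy above the reactant at its lowest located minimum at ωB97M-V/def2-TZVP//B3LYP-D3(BJ)/def2-SVP in the gas phase lies 1.0 kcal/mol over the calculated value and counts as a hit.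

The same saddle point can carry other figures. Bringing in vibration gives a barrier in electronic energy with zero-point energy above the reactant at its lowest located minimum at ωB97M-V/def2-TZVP//B3LYP-D3(BJ)/def2-SVP in the gas phase that comes to 30.3 kcal/mol. The enthalpy of activation is the heat content of the transition state minus that of the reactant, with vibrational energy and thermal motion counted in. That quantity appears as a barrier in enthalpy above the reactant at its lowest located minimum at ωB97M-V/def2-TZVP//B3LYP-D3(BJ)/def2-SVP in the gas phase that comes to 29.3 kcal/mol. Moving on to free energy, the calculation has a barrier in free energy (harmonic, 1 atm) above the reactant at its lowest located minimum at ωB97M-V/def2-TZVP//B3LYP-D3(BJ)/def2-SVP in the gas phase that comes to 33.0 kcal/mol. On the smaller basis, going from electronic energy to free energy (harmonic, 1 atm) at B3LYP-D3(BJ)/def2-SVP in the gas phase raises the barrier, counted from the reactant at its lowest located minimum, by 3.0 kcal/mol. Treating the low modes differently gives a barrier in free energy (low modes after Grimme, 1 atm) above the reactant at its lowest located minimum at ωB97M-V/def2-TZVP//B3LYP-D3(BJ)/def2-SVP in the gas phase that comes to 31.8 kcal/mol. The standard state comes next, with a barrier in free energy (harmonic, 1 M) above the reactant at its lowest located minimum at ωB97M-V/def2-TZVP//B3LYP-D3(BJ)/def2-SVP in the gas phase that comes to 33.0 kcal/mol. The low-mode treatment on that standard state yields a barrier in free energy (low modes after Grimme, 1 M) above the reactant at its lowest located minimum at ωB97M-V/def2-TZVP//B3LYP-D3(BJ)/def2-SVP in the gas phase that comes to 31.8 kcal/mol.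

The path ends with a reaction energy of 2.3 kcal/mol in electronic energy between the minima at the two ends of the path at ωB97M-V/def2-TZVP//B3LYP-D3(BJ)/def2-SVP in the gas phase. It also carries a reaction energy of 1.6 kcal/mol in electronic energy between the minima at the two ends of the path at B3LYP-D3(BJ)/def2-SVP in the gas phase. The two sides show a reaction energy of 0.5 kcal/mol in electronic energy between the separate, relaxed molecules of the two sides at ωB97M-V/def2-TZVP//B3LYP-D3(BJ)/def2-SVP in the gas phase. The blind forecast of 0.0 kcal/mol for the reaction energy in electronic energy between the separate, relaxed molecules of the two sides at ωB97M-V/def2-TZVP//B3LYP-D3(BJ)/def2-SVP in the gas phase lies 0.5 kcal/mol under the calculated value and counts as a hit.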